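Let us start with the drawing on the board, reacting atoms labelled: `C1CC([C:2]#[N+:5][S-:1])C1.CC(C)(C)[C:6]#[CH:8]>>CC(C)(C)[c:6]1[s:1][n:5][c:2](C2CCC2)[cH:8]1`.

On the left, C2 carries a cyclobutyl ring and is bonded to N5, which carries a formal positive charge. Next to N5 stands S1, the terminal atom, with a formal negative charge. In the alkyne, C6 bears a tert-butyl group, and C8 bears a hydrogen atom. On the right, we read two new bonds. C2-C8 forms, linking the carbon with the cyclobutyl ring to the carbon with the hydrogen. S1-C6 forms, linking the sulfur to the carbon with the tert-butyl group. The product is drawn with a five-membered ring of S1, N5, C2, C8 and C6, and both groups stay on it.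

The step drawn here, read from left to right, is a 1,3-dipolar cycloaddition of a nitrile sulfide to an alkyne.

We take the saddle point and the minima on both sides as optimised at B3LYP-D3(BJ)/def2-SVP in the gas phase, and every other level here is a single point on those geometries. What do we want to know? How high does this saddle point stand above the separated molecules, and how far does that number differ from level to level?

Before any number, our convention: unless something else is named, an energy here is an electronic energy at B3LYP-D3(BJ)/def2-SVP in the gas phase, and a barrier is counted from the separated molecules.

We begin with the change of basis set: in electronic energy in the gas phase, the change from B3LYP-D3(BJ)/def2-SVP to B3LYP-D3(BJ)/6-31G(d)//B3LYP-D3(BJ)/def2-SVP moves the barrier, counted from the separated molecules, by 0.3 kcal/mol, which counts as about the same. Now the remaining level: in electronic energy in the gas phase, the change from B3LYP-D3(BJ)/def2-SVP to M06-2X/6-31G(d)//B3LYP-D3(BJ)/def2-SVP raises the barrier, counted from the separated molecules, by 4.8 kcal/mol.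

With the shifts on the board, we write the barriers themselves beside them: the barrier in electronic energy above the separated molecules in the gas phase, always with the saddle point and the minima on both sides as optimised at B3LYP-D3(BJ)/def2-SVP, comes to 5.6 kcal/mol at B3LYP-D3(BJ)/def2-SVP, 6.0 kcal/mol at B3LYP-D3(BJ)/6-31G(d) and 10.4 kcal/mol at M06-2X/6-31G(d).

One question remains for us: how much energy lies between the two sides of the drawing, the two partners on the left and the ring on the right? The calculation arrives at a reaction energy of -80.7 kcal/mol in electronic energy between the separate, relaxed molecules of the two sides at B3LYP-D3(BJ)/def2-SVP in the gas phase. Our second entry is a reaction energy of -80.3 kcal/mol in electronic energy between the separate, relaxed molecules of the two sides at B3LYP-D3(BJ)/6-31G(d)//B3LYP-D3(BJ)/def2-SVP in the gas phase. Our third entry is a reaction energy of -81.3 kcal/mol in electronic energy between the separate, relaxed molecules of the two sides at M06-2X/6-31G(d)//B3LYP-D3(BJ)/def2-SVP in the gas phase.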